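`c1ccc([CH2:8][S:7][S@@:6](C2CCC2)=[O:2])cc1`

The ring of five atoms in which the bonds change runs through H8, C8, S7, S6 and O2 in the reaction `c1ccc([CH2:8][S:7][S@@:6](C2CCC2)=[O:2])cc1>>C1CC([S:6][OH:2])C1.c1ccc([CH:8]=[S:7])cc1`. As drawn, from left to right, this step is a syn elimination of a thiosulfinate over five centres, giving a thiocarbonyl compound and a sulfenic acid.

The reactant, `[O:2]=[S@@:6]([S:7][CH2:8]c1ccccc1)C1CCC1`, is one molecule with two sulfur atoms joined to each other. S6 is the sulfur of the sulfinyl group: it carries O2 by a double bond, a cyclobutyl group through one ring carbon, and S7, and it is drawn with a defined configuration. S7 is the divalent sulfur, bonded to S6 and to C8. C8 is a benzylic methylene carbon that bears a phenyl group, S7, H8 and a second hydrogen. The product side holds two molecules. One is the sulfenic acid `[OH:2][S:6]C1CCC1`, whose sulfur S6 carries the cyclobutyl group. The other is the thiocarbonyl compound `[S:7]=[CH:8]c1ccccc1`, whose carbon C8 carries the phenyl group and one hydrogen. The new bond on the product side is H8-O2, between the hydrogen that C8 gives up and the oxygen on S6. H8-C8 breaks, and S7-S6 breaks. C8-S7 rises to a double bond. S6-O2 drops to a single bond. In the drawing, no atom on either side carries a formal charge.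

In this class one molecule becomes two; energies, geometries and harmonic frequencies alike come from B3LYP-D3(BJ)/def2-SVP, gas phase; a reaction energy here is the product side's energy less the reactant side's, taken between the separate, relaxed molecules of the two sides; the free energies refer to 298.15 K and to ideal gases at 1 atm each; by the entropy term is meant minus the temperature times the step's change of entropy: plus where entropy falls, minus where it rises. This step has an electronic reaction energy of 12.9 kcal/mol; in free energy it stands at -1.0 kcal/mol: a correction of -13.9 kcal/mol. Where one molecule moved and turned freely there are two, and some vibration has become free motion: the entropy term alone comes to -12.1 kcal/mol; the remaining -1.8 kcal/mol of the correction comes from zero-point energy and thermal enthalpy. Taking every class together, over 8,900 computed steps in which one molecule becomes two, none larger than 27 non-hydrogen atoms, the correction has a median of -15.2 kcal/mol, and four in five lie between -17.1 kcal/mol and -13.4 kcal/mol; for a similar step of a class not counted here the rule by the count of molecules says: take 15.2 kcal/mol off its electronic reaction energy; margin 1.9 kcal/mol. The margin is too narrow for some kinds of splitting, though, which take off about 18 kcal/mol. In this one class 96 steps are counted: median correction -14.2 kcal/mol, four fifths of them between -15.5 kcal/mol and -13.5 kcal/mol; this step's own correction lies inside that range. The class's own rule puts the reaction energy in free energy of a further step of the class at its electronic reaction energy less 14.2 kcal/mol, margin 1.3 kcal/mol, that range's farthest reach from its median, which covers at least four in five of the counted steps; the margins told here describe the correction's spread, not the reaction energy's accuracy. For this step the count of molecules alone leads to -2.3 kcal/mol, the calculation to -1.0 kcal/mol: a gap of 1.3 kcal/mol, inside the count's margin of 1.9 kcal/mol. The class's rule, worked likewise: 12.9 kcal/mol less 14.2 kcal/mol gives -1.3 kcal/mol, and that lies 0.3 kcal/mol from the computed -1.0 kcal/mol, inside the class's margin of 1.3 kcal/mol; of the two the class's rule lands nearer. A basis as small as def2-SVP describes oxidised sulfur poorly. This step's electronic reaction energy is better taken from ωB97M-V/def2-TZVP, which on the same geometries gives +19.3 kcal/mol. In free energy that makes +5.4 kcal/mol, which is uphill, not downhill.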